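I start at the reactant end of the path, with two separate molecules and every drawn bond still in place. The reaction as drawn is `C1C[N+:4]([O-:8])=[CH:7]C1.COC[C:2]#[N:6]>>COC[C:2]1=[N:6][C@H:7]2CCC[N:4]2[O:8]1`. The step drawn here, read from left to right, is a 1,3-dipolar cycloaddition of a nitrone to a nitrile.

I read the left side. One molecule is a five-membered ring of N4, C7 and three methylene carbons. N4 is double-bonded to C7 and carries O8. The formal charges are plus on N4 and minus on O8. The other molecule is a short chain. C2 is triple-bonded to N6, and C2 also bears a methoxymethyl group.

Now the right side. N6 is bonded to C7, and O8 is bonded to C2. So two bonds form: C7-N6 and O8-C2. The atoms C2, N6, C7, N4 and O8 make a new five-membered ring. That ring shares C7 and N4 with the old one. C7-N4 drops to a single bond. N6-C2 is triple on the left and double on the right. On the right no formal charge is drawn. The methoxymethyl group stays on C2, and the three methylene carbons stay as drawn.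

I need my terms now. Barriers are counted from the complex of the two partners; unless something else is named they are given in electronic energy, in the gas phase, at B3LYP-D3(BJ)/def2-SVP. Bond orders are Wiberg bond orders in the IAO basis.

I watch C7 and N6, and O8 and C2. In the calculation, at 26% of the stretch of the path in which the bonds change the electronic energy at B3LYP-D3(BJ)/def2-SVP in the gas phase is 11.3 kcal/mol above the complex of the two partners, with C7-N6 at 2.35 Å (bond order 0.11), O8-C2 at 2.20 Å (0.16).

Where does the transition state lie? The transition state comes at 55% of the stretch of the path in which the bonds change.

How high does it stand? The climb comes out as a barrier of 17.9 kcal/mol in electronic energy above the complex of the two partners at B3LYP-D3(BJ)/def2-SVP in the gas phase. Right beside it stands a barrier of 19.1 kcal/mol in electronic energy above the complex of the two partners at ωB97M-V/def2-TZVP//B3LYP-D3(BJ)/def2-SVP in the gas phase.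

How far have the forming bonds come there? The two forming bonds have made 41% of their change in bond order at the transition state, on average: by that measure (under 40% early, over 60% late) it is central; where it lies on the way, in per cent of the stretch, is another measure.

Along the path the bonds change in one stage.

I look once more at C7 and N6, and at O8 and C2. In the computed path, at 96% of the stretch of the path in which the bonds change the electronic energy at B3LYP-D3(BJ)/def2-SVP in the gas phase is 7.6 kcal/mol below the complex of the two partners, with C7-N6 at 1.53 Å (bond order 0.94), O8-C2 at 1.40 Å (1.00).

The point at 96% of that stretch is not the path's end: its energy stands 9.2 kcal/mol above the minimum at the product end of the path. The calculation gives a reaction energy in electronic energy between the minima at the two ends of the path at B3LYP-D3(BJ)/def2-SVP in the gas phase that comes to -16.8 kcal/mol.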